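In `C[S@:5](=[O:3])[C:1]1(C#N)CCC[CH2:6]1>>C[S:5][OH:3].N#C[C:1]1=[CH:6]CCC1`, the bonds to be made and broken are H6-O3, which forms, and H6-C6 and C1-S5, which break. As drawn, from left to right, this step is a sulfoxide syn elimination. The left side holds one molecule, a sulfoxide built on a cyclopentane ring. Its sulfur, S5, carries a methyl group and the oxygen O3, and it is drawn as a stereocentre of defined configuration. The ring carbon C1 bears S5 and a cyano group, and it has no hydrogen of its own. Its ring neighbour C6 is a methylene carbon, and H6 is one of the two hydrogens there. O3 and H6 therefore start out on groups at adjacent carbons. The right side holds two molecules. One is methanesulfenic acid, in which O3 links S5 to H6; the sulfur-oxygen link that the reactant shows as double is drawn single here, and S5 bears no stereocentre mark. The other is a cyclopentene with the cyano group on C1, in which C6-C1 rises to a double bond. C6 carries one hydrogen in this alkene, and C1 none. A reaction energy here is the product side's energy less the reactant side's, taken between the separate, relaxed molecules of the two sides; energies, geometries and harmonic frequencies alike come from B3LYP-D3(BJ)/def2-SVP, gas phase; throughout this class one molecule becomes two. For this step the calculation gives a reaction energy of 8.9 kcal/mol in electronic energy and of 6.2 kcal/mol with zero-point energy: its correction is -2.7 kcal/mol. Every vibration keeps some energy even at absolute zero, its zero-point energy, and the correction is the change of that energy; where one molecule splits, some of its vibrations turn into translation and rotation of the two parts, which takes from the product side's zero-point energy. Class aside, over 8,900 computed steps in which one molecule becomes two, none larger than 27 non-hydrogen atoms, the median correction is -3.7 kcal/mol, four in five from -5.0 kcal/mol to -2.4 kcal/mol; where no class is known, the rule by the count of molecules serves: take 3.7 kcal/mol off the electronic reaction energy and keep a margin of 1.3 kcal/mol. Counting this class alone, 127 steps give a median correction of -2.9 kcal/mol, four in five between -3.2 kcal/mol and -2.5 kcal/mol; the step told here stands inside that range. On a further step of the class the estimate of the reaction energy with zero-point energy is its electronic reaction energy less 2.9 kcal/mol, with a margin of 0.4 kcal/mol, that range's farthest reach from its median, which covers at least four in five of the counted steps; the two margins come from how far the corrections scatter; the error of the level itself is in neither. This step by the count of molecules: 5.2 kcal/mol, against 6.2 kcal/mol from the calculation, a gap of 1.0 kcal/mol, inside the count's margin of 1.3 kcal/mol. By the class's median, 8.9 kcal/mol less 2.9 kcal/mol, the estimate for this step is 6.0 kcal/mol: a gap of 0.2 kcal/mol to the computed 6.2 kcal/mol, inside the class's margin of 0.4 kcal/mol; on this step the class's rule is the closer of the two.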